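`Br[C:2]#[N+:9][O-:4].O=C1CCC[C:5](Cl)=[CH:6]1`

The ring of reacting atoms at the saddle point of this step has five members, C2, N9, O4, C5 and C6, and the reaction is drawn as `Br[C:2]#[N+:9][O-:4].O=C1CCC[C:5](Cl)=[CH:6]1>>O=C1CCC[C@@:5]2(Cl)[O:4][N:9]=[C:2](Br)[C@@H:6]12`. The step drawn here, read from left to right, is a 1,3-dipolar cycloaddition of a nitrile oxide to an alkene. The nitrile oxide is `[O-:4][N+:9]#[C:2]Br`. Its C2 carries the bromine and is joined by a triple bond to N9, which bears the formal positive charge; N9 is singly bonded to O4, which bears the formal negative charge. The alkene is `O=C1[CH:6]=[C:5](Cl)CCC1`, a six-membered carbocycle that holds a ketone carbonyl group, three methylene groups and the C6-C5 double bond. C6 carries one hydrogen and stands next to the carbonyl carbon. C5 carries the chlorine and stands next to a methylene group of the ring. Two bonds form in this step. C2-C6 forms between the bromine-bearing carbon of the nitrile oxide and the ring carbon next to the carbonyl group, and O4-C5 forms between the oxygen and the chlorine-bearing ring carbon. C2-N9 drops to a double bond, and C6-C5 drops to a single bond. The ketone carbonyl group and the three methylene groups take no part in these bond changes as drawn. The product `O=C1CCC[C@@:5]2(Cl)[O:4][N:9]=[C:2](Br)[C@@H:6]12` holds a new ring through O4, N9, C2, C6 and C5, fused to the carbocycle along C6-C5. In this ring C2 bears the bromine, N9 and O4 carry no formal charge, C5 bears the chlorine and O4, and C6 bears its hydrogen; C5 and C6 are both drawn as stereocentres. In this class two molecules meet at the saddle point; level, geometries and harmonic frequencies: B3LYP-D3(BJ)/def2-SVP; ideal gases, 298.15 K, 1 atm each; barriers count from the separated molecules. From electronic to Gibbs free energy a barrier adds three changes: zero-point energy, thermal enthalpy, and entropy times minus the temperature. The barrier goes from 7.3 kcal/mol in electronic energy to 20.0 kcal/mol in free energy: by +12.7 kcal/mol. The entropy term alone comes to +13.0 kcal/mol: at the saddle point two molecules move as one unit, and free motion has turned into vibration. Over 1,460 counted reactions of the class: a median of +13.2 kcal/mol, +11.6 kcal/mol to +14.5 kcal/mol for four in five; here it lies inside that range. Adding 13.2 kcal/mol to the electronic barrier of each of these reactions gave the one in free energy to within 1.6 kcal/mol in at least four cases in five: the margin to keep. Here: 20.5 kcal/mol by the sum, 20.0 kcal/mol by the calculation: 0.5 kcal/mol apart, inside the margin.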